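I begin with what the forecaster had. It could see the structures, the bonds that change, the level and the medium. It could see no number from the calculation. I write the step down: `CC(C)(C)O[C@:2](Oc1ccccc1)([N@H+:4](CCCNCC1CC1)[C@H]1C=C[C@H](N)C1)[O-:7].[O:9]=[c:3]1cccc[nH:10]1>>c1ccccc1O[C@@:2]([N:4](CCCNCC1CC1)[C@@H]1C[C@H](C=C1)N)([OH:7])OC(C)(C)C.[n:10]1cccc[c:3]1[OH:9]`.

I read the drawing atom by atom. In the substrate, C2 carries O7, N4, a tert-butyl ether oxygen and a phenoxy oxygen. O7 has a negative formal charge. N4 has a positive formal charge and carries H4. In the pyridone, N10 carries H10 and C3 carries O9. Two bonds form: O7-H10 and H4-O9. Two bonds break: N4-H4 and N10-H10. I commit to that reading.

As drawn, the step is a proton relay via 2-pyridone which converts a zwitterionic tetrahedral adduct into the neutral one.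

Now the forecaster's reasoning, starting with the height of the barrier. The forecaster reasoned that charge separation across one carbon should be very costly. It expected neutralising that charge to release a great deal of energy. It expected the tautomer change of the pyridone to carry only a modest penalty. The forecaster concluded that the step should be strongly downhill. It pictured the partners as preorganised. The forecaster judged that the main cost should be moving the protons slightly further along shallow wells.

Next, the forecaster's account of the two breaking bonds. The forecaster reasoned that the naked alkoxide should be the strongest base present. It expected N10-H10 to be clearly stretched at the saddle point, with H10 nearly shared with O7. The forecaster argued that moving H4 to O9 should become favourable only once the pyridone ring had gained anionic character. It expected N4-H4 to be only moderately lengthened.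

Now I turn to the calculation. The source of both geometries and energies is OrbMol v2, a neural network potential. Gas-phase electronic energy is meant, measured from the reactant-side minimum, unless noted; in that minimum the molecules lie together as a single complex.

I take the energy balance of the step next. I note a reaction energy that comes to 1.8 kcal/mol from the first minimum to the last, where the products lie together as one complex. At this level, and measured between these complexes, the forecast of a strongly downhill step did not hold.

Now the height. The step has a barrier of 7.2 kcal/mol. The blind forecast of 2.5 kcal/mol for the barrier proved 4.7 kcal/mol too low. The path was traced from a single starting conformer.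

I move on to the geometry, one picture at a time, and I begin with the bonds that form. H4-O9 in the transition state, 1.32 Å, is longer than O7-H10, 1.04 Å. In the products I read O7-H10 at 0.99 Å at the product end and H4-O9 at 1.00 Å at the product end.

I want a second measure of the same picture. GFN2-xTB supplied the Wiberg bond orders. The saddle point has a bond order of 0.68 for O7-H10 at the transition state and a bond order of 0.33 for H4-O9. For the bonds that break, it has a bond order of 0.55 for N4-H4 and a bond order of 0.17 for N10-H10.

I also ask about C2-O7 and O9-C3. The saddle point shows a bond order of 1.07 for C2-O7 and a bond order of 1.31 for O9-C3.

Now the lengths of the breaking bonds. In the reactant I find N4-H4 at 1.04 Å at the path's reactant end and N10-H10 at 1.04 Å in the path's first minimum.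

I go to the saddle point and take the ammonium side. The structure has N4-H4 of length 1.20 Å at the saddle. The guess of 1.12 Å for N4-H4 came out 0.08 Å too short.

One bond remains, on the pyridone side. The structure has N10-H10 of length 1.57 Å at the saddle. The forecast of 1.22 Å for N10-H10 turned out 0.35 Å too short. The potential aims to copy ωB97M-V/def2-TZVPD. The energy of the saddle point was lowered by three tenths of a kcal/mol, a correction fitted to DFT on like steps.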